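Nothing is taken on trust here, so begin at the reactant end, with every atom still bonded as drawn. One molecule is `C=C[C:5]#[N+:4][O-:8]`. It carries a vinyl group on C5, then comes the chain of C5, N4 and O8, with a formal positive charge on N4 and a formal negative charge on O8. The other molecule is `CO/[CH:2]=[CH:3]/C#N`, an alkene in which C2 bears the methoxy group and C3 bears the cyano group. The product is `C=C[C:5]1=[N:4][O:8][C@@H:2](OC)[C@@H:3]1C#N`, and its ring has five members as drawn.

What has to happen to get there can be read from these drawings. C5-C3 forms. O8-C2 forms. C5-N4 is drawn triple at the start and double at the end. C3-C2 drops to a single bond. The reacting atoms C5, N4, O8, C2 and C3 form a ring of five atoms at the transition state.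

The drawings leave several things open. Is there an intermediate on the way, or does the ring close in a single pass? Where on the path does the top of the climb lie? How far have the two new bonds come at that top? How high is it?

A sceptic first wants to know what the numbers mean. For the energies, what follows is electronic energy at B3LYP-D3(BJ)/def2-SVP in the gas phase wherever nothing else is named, with each barrier counted from the complex of the two partners. For the bonds, the bond orders are of Wiberg's kind, in the IAO basis.

Then the question of the pass: the path runs in one stage.

Now walk the path. At its start the things to look at are the two gaps between the molecules, from C5 to C3 and from O8 to C2, and the energy already spent. In the computed path, 2% into the stretch of the path in which the bonds change, the electronic energy at B3LYP-D3(BJ)/def2-SVP in the gas phase stands at 11.3 kcal/mol above the complex of the two partners; C5-C3 is 2.56 Å long (bond order 0.06), O8-C2 is 2.53 Å long (0.06).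

Next comes the search for the top. Where is it? On this path the transition state comes at 30% of the stretch of the path in which the bonds change. What do the two gaps look like there? At the summit itself, 30% into the stretch of the path in which the bonds change, the electronic energy at B3LYP-D3(BJ)/def2-SVP in the gas phase stands at 17.3 kcal/mol above the complex of the two partners; C5-C3 is 2.21 Å long (bond order 0.29), O8-C2 is 2.31 Å long (0.21). How is that position to be called? The verdict of the calculation is that judged by how far the bond changes have come, the transition state is early.

How high, then, is the climb? The optimised structures yield a barrier in electronic energy above the complex of the two partners at B3LYP-D3(BJ)/def2-SVP in the gas phase that comes to 17.3 kcal/mol. One method alone is thin evidence for a sceptic, and a second one on the same geometries returns a barrier in electronic energy above the complex of the two partners at ωB97M-V/def2-TZVP//B3LYP-D3(BJ)/def2-SVP in the gas phase that comes to 19.2 kcal/mol.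

Beyond the top, the same two contacts remain the thing to watch, and with them the energy. Past the summit, 49% into the stretch of the path in which the bonds change, the electronic energy at B3LYP-D3(BJ)/def2-SVP in the gas phase stands at 12.3 kcal/mol above the complex of the two partners; C5-C3 is 1.97 Å long (bond order 0.57), O8-C2 is 2.15 Å long (0.38).

One question is left: at which place on the path does each new bond pass the midpoint of its change? For the carbon-carbon contact, C5-C3 reaches half of its change at 42% of the stretch of the path in which the bonds change. For the contact from oxygen to carbon, O8-C2 reaches half of its change at 58% of that stretch.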